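The bonds to be made and broken can be read from the labelled structures: `COC(=O)C[C:6]#[N+:5][S-:2].c1cncc([C:9]#[CH:8])c1>>COC(=O)C[c:6]1[n:5][s:2][c:9](-c2cccnc2)[cH:8]1`. As drawn, from left to right, this step is a 1,3-dipolar cycloaddition of a nitrile sulfide to an alkyne. Two bonds have to be made, C6-C8 and S2-C9, and none has to be broken: the atom pairs of the two triple bonds, C6-N5 and C8-C9, stay joined. The nitrile sulfide `COC(=O)C[C:6]#[N+:5][S-:2]` contributes a chain of three atoms, C6, N5 and S2. N5 carries the formal positive charge. S2 stands at the end of the chain, bonded to N5 alone, and carries the formal negative charge. At the other end, C6 is triple-bonded to N5 and also bears a methylene group, which links it to the carbonyl carbon of a methyl ester. The alkyne `[CH:8]#[C:9]c1cccnc1` contributes two atoms, C8 and C9. C8 bears one hydrogen. C9 bears a pyridine ring, attached through a ring carbon meta to the ring nitrogen. The two new bonds pair the ends of the chain with the ends of the alkyne: C6, the carbon end of the chain, bonds to C8, the carbon with the hydrogen, and S2, the sulfur end, bonds to C9, the carbon with the pyridine ring. The methylene group, the ester group and the pyridine ring take part in none of the bond changes. The product has a new five-membered ring, an isothiazole with one sulfur, one nitrogen and three carbon atoms. Its ring carbons bear the ester-carrying methylene group, the hydrogen and the pyridine ring, and its ring nitrogen and sulfur are drawn without formal charges. C6-N5 and C8-C9, triple bonds in the reactants, are ring bonds of this product.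

Both barriers count from the separated molecules, at B3LYP-D3(BJ)/def2-SVP, with geometries and harmonic frequencies of that level, as ideal gases at 298.15 K and 1 atm each; in this class two molecules meet at the saddle point. Added here are the changes in zero-point energy and thermal enthalpy and the entropy term, which is minus the temperature times the change in entropy. The barrier goes from 4.1 kcal/mol in electronic energy to 16.6 kcal/mol in free energy: by +12.5 kcal/mol. The entropy term alone comes to +12.0 kcal/mol: at the saddle point two molecules move as one unit, and free motion has turned into vibration. 337 reactions counted for the class: a median correction of +12.0 kcal/mol, four in five between +10.6 kcal/mol and +13.8 kcal/mol; here it lies inside that range. What to try on a further reaction of the class: add 12.0 kcal/mol, allow a margin of 1.8 kcal/mol; at least four cases in five stayed inside that. This reaction's own sum, 16.1 kcal/mol, misses the computed 16.6 kcal/mol by 0.5 kcal/mol: inside the margin.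

How often such an estimate holds was counted on some computed cases of the class; for further cases it may hold less often.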